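Look first at what is drawn. The dipole is the same in both reactions, `[CH2:7]=[N+:1]1CCC(=O)[N-:3]1`, a five-membered ring. A methylene carbon, C7, hangs on the positive nitrogen N1, and the negative nitrogen N3 stands beside the ring carbonyl. Now the alkenes. One partner is `[CH2:9]=[CH:2]N(C)C(C)=O`, the other `[CH2:9]=[CH:2]C(=O)N(C)C`. Each has a bare methylene end, C9, and a carbon, C2, that carries the group that varies. In the acetyl(methyl)amino member, C2 is bonded to the nitrogen of that group; in the dimethylcarbamoyl member, to its carbonyl carbon. What happens to these atoms? Here is the reaction of the acetyl(methyl)amino member: `O=C1CC[N+:1](=[CH2:7])[N-:3]1.CC(=O)N(C)[CH:2]=[CH2:9]>>CC(=O)N(C)[C@@H:2]1[CH2:7][N:1]2CCC(=O)[N:3]2[CH2:9]1`. Two bonds form, C7-C2 and N3-C9. The one change between the members therefore sits directly on an atom that gains a bond.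

What would you expect from the structures alone? The forecaster reasoned that N3 should be the nucleophilic end of the dipole and C7 the electrophilic end. It expected the carbonyl on C2 of the dimethylcarbamoyl member to pull electron density out of the double bond and to open C9 to attack by N3. The forecaster argued that the two polarities would then match. For the acetyl(methyl)amino member it expected an electron-rich alkene whose polarity would run against that of the dipole. The forecaster concluded that the dimethylcarbamoyl member should have the lower barrier, and it guessed a size for the gap.

Here the level is ωB97M-V/def2-TZVP//B3LYP-D3(BJ)/def2-SVP in the gas phase, energies are told in electronic energy and a barrier is measured from the separated molecules, save where something else is named. On the order of the two members, the blind forecast that the dimethylcarbamoyl member would have the lower barrier holds: the barrier in electronic energy above the separated molecules at ωB97M-V/def2-TZVP//B3LYP-D3(BJ)/def2-SVP in the gas phase for the dimethylcarbamoyl member, 2.8 kcal/mol, is lower than that for the acetyl(methyl)amino member, 13.8 kcal/mol. The blind forecast of 5.0 kcal/mol for the gap by which the dimethylcarbamoyl member would lie below the other, both barriers taken in electronic energy above the separated molecules at ωB97M-V/def2-TZVP//B3LYP-D3(BJ)/def2-SVP in the gas phase, came out 6.0 kcal/mol too small. Set side by side, the barrier in electronic energy above the separated molecules at ωB97M-V/def2-TZVP//B3LYP-D3(BJ)/def2-SVP in the gas phase of the acetyl(methyl)amino member lies 11.0 kcal/mol above that of the dimethylcarbamoyl member.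

What do the two transition states look like? The group stands on C2. The bond to ask about next is C7-C2. C7-C2 at the transition state of the acetyl(methyl)amino member, 2.11 Å, is shorter than that bond at the transition state of the dimethylcarbamoyl member, 2.25 Å. And at the other end, where N3 meets the bare methylene C9? N3-C9 at the transition state of the acetyl(methyl)amino member, 2.14 Å, is longer than that bond at the transition state of the dimethylcarbamoyl member, 2.03 Å.

How evenly do the two forming bonds change? By bond order is meant the Wiberg bond order in the IAO basis, at B3LYP-D3(BJ)/def2-SVP. Across the pair, the two members are about the same in the mean share of their change in bond order that the two forming bonds have made and the synchronicity, all at the transition state.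

Where does each step end? The reaction energy in electronic energy between the separate, relaxed molecules of the two sides at ωB97M-V/def2-TZVP//B3LYP-D3(BJ)/def2-SVP in the gas phase for the dimethylcarbamoyl member, -45.1 kcal/mol, is lower than that for the acetyl(methyl)amino member, -38.8 kcal/mol. What do the barriers look like at the level of the geometries? The barrier in electronic energy above the separated molecules at B3LYP-D3(BJ)/def2-SVP in the gas phase for the acetyl(methyl)amino member, 9.9 kcal/mol, is higher than that for the dimethylcarbamoyl member, -2.1 kcal/mol.

Does the N3-C9 distance at the transition state go along with the barrier here?

In this pair the lower barrier in electronic energy above the separated molecules at ωB97M-V/def2-TZVP//B3LYP-D3(BJ)/def2-SVP in the gas phase goes with the shorter N3-C9 distance at the transition state.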